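`C=CC[N+:7](=[CH2:8])[O-:9].C[Se][CH:4]=[CH2:3]`

The bonds change within a ring of five atoms at the saddle point: C8, N7 and O9 of `C=CC[N+:7](=[CH2:8])[O-:9]`, and C3 and C4 of `C[Se][CH:4]=[CH2:3]`. Two bonds form, C8-C3 and O9-C4, and they close the ring of the product `C=CC[N:7]1[CH2:8][CH2:3][C@H:4]([Se]C)[O:9]1`; the calculation classes the approach as exo. C8-N7 drops to a single bond, and C3-C4 drops to a single bond. The methylseleno group stands on C4, the carbon that becomes bonded to O9, while the allyl group stays on N7 and takes no part. How high is the saddle point above the two molecules? And how does that figure depend on the kind of energy quoted and on the level at which it is evaluated?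

A convention is needed before any figure: energies are given in electronic energy at ωB97M-V/def2-TZVP//B3LYP-D3(BJ)/def2-SVP in the gas phase, unless something else is named, and a barrier is counted from the separated molecules. Under it, the cycloaddition has a barrier of 10.2 kcal/mol in electronic energy above the separated molecules at ωB97M-V/def2-TZVP//B3LYP-D3(BJ)/def2-SVP in the gas phase.

The kinds of energy can then be taken in turn. With the vibrational ground-state term included, the calculation gives a barrier of 11.6 kcal/mol in electronic energy with zero-point energy above the separated molecules at ωB97M-V/def2-TZVP//B3LYP-D3(BJ)/def2-SVP in the gas phase. As for the thermal step, going from electronic energy to enthalpy at B3LYP-D3(BJ)/def2-SVP in the gas phase moves the barrier, counted from the separated molecules, by 0.9 kcal/mol, which counts as about the same. The free energy is another matter: going from electronic energy to free energy (harmonic, 1 atm) at B3LYP-D3(BJ)/def2-SVP in the gas phase raises the barrier, counted from the separated molecules, by 13.9 kcal/mol. The corresponding value for this saddle point is a barrier of 24.1 kcal/mol in free energy (harmonic, 1 atm) above the separated molecules at ωB97M-V/def2-TZVP//B3LYP-D3(BJ)/def2-SVP in the gas phase. With the other standard state, the same harmonic treatment yields a barrier of 22.2 kcal/mol in free energy (harmonic, 1 M) above the separated molecules at ωB97M-V/def2-TZVP//B3LYP-D3(BJ)/def2-SVP in the gas phase.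

There remains the question of the soft vibrations. In the treatment after Grimme, the entropy of each vibration is placed between that of a harmonic oscillator and that of a free rotor, closer to the rotor the softer the vibration is, while zero-point energy and enthalpy stay harmonic. With it, the computed result is a barrier of 24.9 kcal/mol in free energy (low modes after Grimme, 1 atm) above the separated molecules at ωB97M-V/def2-TZVP//B3LYP-D3(BJ)/def2-SVP in the gas phase. At the other standard state it becomes a barrier of 23.0 kcal/mol in free energy (low modes after Grimme, 1 M) above the separated molecules at ωB97M-V/def2-TZVP//B3LYP-D3(BJ)/def2-SVP in the gas phase.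

What do other levels make of the same geometries? Here with the saddle point and the minima on both sides kept as optimised at B3LYP-D3(BJ)/def2-SVP, the barrier in electronic energy above the separated molecules in the gas phase comes to 4.8 kcal/mol at B3LYP-D3(BJ)/def2-SVP, 10.9 kcal/mol at B3LYP/6-31G(d), 7.2 kcal/mol at PBE0-D3(BJ)/def2-TZVP and 10.2 kcal/mol at ωB97M-V/def2-TZVP. Set against the geometry's own level, in electronic energy in the gas phase, the change from B3LYP-D3(BJ)/def2-SVP to B3LYP/6-31G(d)//B3LYP-D3(BJ)/def2-SVP raises the barrier, counted from the separated molecules, by 6.1 kcal/mol. Likewise, in electronic energy in the gas phase, the change from B3LYP-D3(BJ)/def2-SVP to PBE0-D3(BJ)/def2-TZVP//B3LYP-D3(BJ)/def2-SVP raises the barrier, counted from the separated molecules, by 2.4 kcal/mol.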